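The groups on and next to the reacting atoms can be read from the drawing: `CC[N:9]=[N+:7]=[N-:5].CS(=O)(=O)[C:2](C)=[CH2:1]>>CC[N:9]1[N:7]=[N:5][CH2:1][C@@:2]1(C)S(C)(=O)=O`. As drawn, from left to right, this step is a 1,3-dipolar cycloaddition of an azide to an alkene. In the azide the three nitrogens form a chain: N9 carries the ethyl group, N7 in the middle bears the formal positive charge, and the terminal N5 bears the formal negative charge and has no substituent. In the alkene, C2 carries a methyl group and a methylsulfonyl group, attached through sulfur, and has no hydrogen; C1 is a methylene end with two hydrogens. The sulfur holds two oxo groups and a methyl group of its own. Two bonds form: N9-C2 joins the ethyl-bearing nitrogen to the substituted alkene carbon, and N5-C1 joins the terminal nitrogen to the methylene end. N9-N7 drops to a single bond, and C2-C1 drops to a single bond. The product is a neutral ring of five atoms, three nitrogens and two carbons. C2 holds four distinct substituents there, N9, C1, the methyl group and the sulfur, and the drawing gives it one configuration. Barriers are told in electronic energy, at B3LYP-D3(BJ)/def2-SVP; the zero of every barrier is the separated molecules; the structures are the gas-phase ones throughout, and a solvent model is laid on them in single-point calculations. In a conductor-like polarizable continuum model of acetonitrile this step's barrier is 9.6 kcal/mol; in the SMD (solvation model based on density) continuum model of acetonitrile it is 8.0 kcal/mol; that makes a shift of -1.6 kcal/mol. Among the steps counted for the class, 647 in all, the same change of model shifts the barrier by -1.4 kcal/mol in the median, and by -1.7 kcal/mol to -1.0 kcal/mol in eight of ten; this step, itself counted, lies within that span. If a further step of this class is in question, the estimate of the barrier in the SMD model of acetonitrile is the value in the conductor-like model of acetonitrile less 1.4 kcal/mol, in most cases within 0.4 kcal/mol, the span's greatest distance from the median; the margin tells how well the one model's barrier can stand in for the other's, nothing on either model's accuracy. For the step at hand, 9.6 kcal/mol less 1.4 kcal/mol gives 8.2 kcal/mol, while the SMD model of acetonitrile gives 8.0 kcal/mol, and that leaves 0.2 kcal/mol, inside the margin; with nothing taken off the gap would be 1.6 kcal/mol.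

How often such an estimate holds was counted on some computed cases of the class; for further cases it may hold less often.

On the same geometries the more reliable ωB97M-V/def2-TZVP puts this step's gas-phase barrier 9.2 kcal/mol higher than B3LYP-D3(BJ)/def2-SVP does.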